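`C[C:6](C)([OH:8])[C@@H:9](N)[OH:4]`

How high is the barrier of this step, and what margin do I keep for a further step of its class?

Take the ring of the four reacting atoms at the saddle point, C6, O8, C9 and O4, and read those atoms off the reaction as drawn: `C[C:6](C)([OH:8])[C@@H:9](N)[OH:4]>>C[C:6](C)([OH:4])[C@H:9](N)[OH:8]`. This step is classed by the bonds that change in it: two carbon-oxygen bonds form and two carbon-oxygen bonds break; the other members are steps that start from one molecule, taken from two public data sets and computed anew, that share this pattern. In the steps of one class the same bonds change and the same ones share an atom; the members have at most 9 non-hydrogen atoms.

The reactant is an open-chain amino diol built on two neighbouring carbons, C6 and C9, joined by a single bond. C6 is a tertiary carbon: it bears two methyl groups and the hydroxyl oxygen O8, and it carries no hydrogen. C9 bears one hydrogen, an amino group and the hydroxyl oxygen O4, and it is the one stereocentre of the molecule. Both reacting oxygens are hydroxyl oxygens, each with its own hydrogen, and the drawing has no formal charge on any atom. C6-O8 breaks, and C9-O4 breaks. C6-O4 forms and C9-O8 forms: in the product C6 bears O4 along with its two methyl groups, and C9 bears O8 along with its hydrogen and amino group. C9 is drawn there with the opposite configuration.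

In this class one molecule passes through the saddle point; its barriers here are measured from the minimum at the reactant end of the path, at B3LYP-D3(BJ)/def2-SVP, on that level's own geometries and harmonic frequencies, the gas ideal at 1 atm, 298.15 K. To the electronic barrier are added the changes in zero-point energy and thermal enthalpy and the entropy term, which is minus the temperature times the change in entropy. This step has an electronic barrier of 81.9 kcal/mol; in free energy it stands at 77.3 kcal/mol: a correction of -4.6 kcal/mol. By itself the entropy term is -1.2 kcal/mol: on one molecule's way to the saddle point, translation and nearly all rotation stay as they were. Over 127 counted steps of the class: a median correction of -3.5 kcal/mol, -4.9 kcal/mol to -2.6 kcal/mol for four in five; this step's correction lies inside that range. A margin of 1.4 kcal/mol around the electronic barrier less 3.5 kcal/mol took in at least four in five of these steps: keep it for a further step. Applied here the rule yields 78.4 kcal/mol, the calculation 77.3 kcal/mol; that leaves 1.1 kcal/mol, which is inside the margin.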